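A: The bonds to make and break stand in `N[C:1](N)([CH:5]=O)[CH3:2]>>N[C:1](N)=[CH2:2].O=[CH2:5]`: C5-H2 forms, C2-H2 breaks, C1-C5 breaks, and C1-C2 rises to a double bond.

B: So H2 leaves the methyl carbon C2 and lands on the aldehyde carbon C5, while the link between C1 and C5 opens? What becomes of the pieces?

A: One molecule becomes two. C1 keeps both amino groups and stays bonded to C2, which gives `[CH2:2]=[C:1](N)N`. C5 keeps its oxygen, takes up H2 and departs as `C=O`.

B: Does anything change at the amino groups or at the oxygen?

A: Reading the drawn structures, both carbon-nitrogen bonds appear on each side, and the carbon-oxygen double bond appears on each side too. H2 is one of three hydrogens on C2, and the other two stay there.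

B: Which atoms take part at the saddle point, and where was its geometry found?

A: The reacting atoms form a ring of four atoms there: C1, C2, H2 and C5. The saddle point and the minima on both sides were optimised at B3LYP-D3(BJ)/def2-SVP in the gas phase. Every other level is a single point on those geometries.

B: Three questions, then. How high is the barrier at the geometry's own level? What do the other levels give for this same saddle point? And how far does each differ from the geometry's own level?

A: Take them in turn. Unless something else is named, an energy here is an electronic energy at B3LYP-D3(BJ)/def2-SVP in the gas phase, and a barrier is counted from the minimum at the reactant end of the path. For this step the calculation gives a 75.7 kcal/mol barrier in electronic energy above the minimum at the reactant end of the path at B3LYP-D3(BJ)/def2-SVP in the gas phase.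

B: And with the same basis set and the dispersion term left out?

A: On those geometries there is a 75.4 kcal/mol barrier in electronic energy above the minimum at the reactant end of the path at B3LYP/def2-SVP//B3LYP-D3(BJ)/def2-SVP in the gas phase.

B: What of the two remaining levels, which share a basis set?

A: The first of them yields a 76.8 kcal/mol barrier in electronic energy above the minimum at the reactant end of the path at M06-2X/def2-TZVP//B3LYP-D3(BJ)/def2-SVP in the gas phase. The second yields a 77.6 kcal/mol barrier in electronic energy above the minimum at the reactant end of the path at ωB97M-V/def2-TZVP//B3LYP-D3(BJ)/def2-SVP in the gas phase.

B: Now the energy of the whole step, from one end to the other. What does each level give?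

A: The geometry's own level has a reaction energy of 17.3 kcal/mol in electronic energy between the minima at the two ends of the path at B3LYP-D3(BJ)/def2-SVP in the gas phase. With the dispersion term left out, the same geometries yield a reaction energy of 16.7 kcal/mol in electronic energy between the minima at the two ends of the path at B3LYP/def2-SVP//B3LYP-D3(BJ)/def2-SVP in the gas phase. Next comes a reaction energy of 18.8 kcal/mol in electronic energy between the minima at the two ends of the path at M06-2X/def2-TZVP//B3LYP-D3(BJ)/def2-SVP in the gas phase. Last comes a reaction energy of 20.0 kcal/mol in electronic energy between the minima at the two ends of the path at ωB97M-V/def2-TZVP//B3LYP-D3(BJ)/def2-SVP in the gas phase.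

B: Back to the barrier, level by level and in the same order. What does the dispersion term do?

A: At B3LYP-D3(BJ)/def2-SVP, in electronic energy, the D3(BJ) dispersion term moves the barrier, counted from the minimum at the reactant end of the path, by 0.3 kcal/mol, which counts as about the same.

B: And the two remaining levels, set against the geometry's own?

A: In electronic energy in the gas phase, the change from B3LYP-D3(BJ)/def2-SVP to M06-2X/def2-TZVP//B3LYP-D3(BJ)/def2-SVP raises the barrier, counted from the minimum at the reactant end of the path, by 1.2 kcal/mol. For the last level, in electronic energy in the gas phase, the change from B3LYP-D3(BJ)/def2-SVP to ωB97M-V/def2-TZVP//B3LYP-D3(BJ)/def2-SVP raises the barrier, counted from the minimum at the reactant end of the path, by 2.0 kcal/mol.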